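The forecaster thought at once of a ring closure over four atoms. The starting material `C/[N:6]=[C:8](N)/[C:2](C)=[CH:7]/O` is a chain that runs from the imine nitrogen N6 through C8 and C2 to the enol carbon C7, which carries the hydroxyl group. In the product `C[N:6]1[C:8](N)=[C:2](C)[C@@H:7]1O` the two ends of that chain are joined. C7-N6 forms. C2-C7 drops to a single bond, C8-C2 rises to a double bond, and C8-N6 drops to a single bond. C7 ends up with four different neighbours.

The forecaster reasoned that a closure to so small a ring should cost a great deal of energy. It reasoned that conjugation would be given up along the way. The forecaster judged that the amino group on C8 and the hydroxyl group on C7 would offer no ionic shortcut, since it thought C7 should make a poor partner for the lone pair on N6. It expected the nitrogen in the chain to ease the cost somewhat against an all-carbon chain. That was the forecaster's route to its guess for the barrier.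

On the look of the transition state, the forecaster argued that the step should run against the energy gradient and that the saddle point should therefore look like the product. It expected the new bond to be stretched beyond a finished single bond but to lie inside a mere contact of the two atoms. From this it guessed a length for the closing bond.

Now to what the calculation gives for the geometry. At the saddle point the four reacting atoms form a ring, and the calculation finds a C7-N6 distance of 2.02 Å at the transition state. Once the ring is made it finds a C7-N6 distance of 1.51 Å at the product end of the path. The motion across the saddle point has a single imaginary frequency of 299i cm-1, and the path has a single stage.

How far have the bonds gone at that point? A word on the measures: the bond orders are of Wiberg's kind, in the IAO basis and the charges are IAO charges. The closing bond shows a bond order of 0.48 for C7-N6 at the transition state, and C7-N6 has made 50% of its change in bond order. Along the old chain the calculation gives a bond order of 1.22 for C2-C7, a bond order of 1.37 for C8-C2 and a bond order of 1.33 for C8-N6. The two ends of the chain can be followed through their charges. The enol carbon starts with a charge of 0.10 e on C7 at the reactant end of the path and the imine nitrogen with a charge of -0.39 e on N6. At the top of the path the calculation gives a charge of 0.20 e on C7 at the transition state and a charge of -0.35 e on N6.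

That leaves the energies, and a convention is needed for them: unless something else is named, an energy here is an electronic energy at B3LYP-D3(BJ)/def2-SVP in the gas phase, and a barrier is counted from the minimum at the reactant end of the path. Across the three methods applied, the same saddle point gives a barrier in electronic energy above the minimum at the reactant end of the path in the gas phase of 38.7 kcal/mol at M06-2X/def2-TZVP, 36.9 kcal/mol at ωB97M-V/def2-TZVP and 36.1 kcal/mol at B3LYP-D3(BJ)/def2-SVP. For the step as a whole the calculation gives a reaction energy of 18.5 kcal/mol in electronic energy between the minima at the two ends of the path at B3LYP-D3(BJ)/def2-SVP in the gas phase.

The guesses can now be taken one at a time. On the height of the climb, the blind forecast of 39.0 kcal/mol for the barrier in electronic energy above the minimum at the reactant end of the path at B3LYP-D3(BJ)/def2-SVP in the gas phase came out 2.9 kcal/mol too high. On the closing bond, the blind forecast of 2.05 Å for C7-N6 at the transition state came out 0.03 Å too long, which counts as a hit. On where the saddle point lies along the path, the blind forecast that the transition state would be late does not hold: this is a central transition state.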